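Here is the step as drawn: `C/[C:3](C1OCCO1)=[S+:2]\[O-:4].N#CC[C:8]#[CH:9]>>C[C@:3]1(C2OCCO2)[S:2][O:4][CH:9]=[C:8]1CC#N`. Before any energy, look at what sits where. On the left, C3 carries a methyl group and a five-membered ring with two oxygens in it, and a double bond joins C3 to S2. S2 bears a formal plus charge and holds O4, which bears a formal minus charge. In the other partner, C9 is the end of the alkyne and carries its hydrogen, while C8 carries a methylene group with the cyano group on it. Two bonds form: C3-C8 and O4-C9. C3-S2 drops to a single bond, and C8-C9 drops from a triple to a double bond. In the product as drawn, C3, S2, O4, C9 and C8 make up a ring of five atoms, and the methyl group and the ring with the two oxygens both stay on C3.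

The step drawn here, read from left to right, is a 1,3-dipolar cycloaddition of a sulfine (a thiocarbonyl oxide) to an alkyne. This sulfine has two forms, and this step starts from the one with the larger group on carbon across from the oxygen; its barrier and reaction energy count from that form alone.

Two questions stay open. How high is the barrier for this pair of partners? And how much does that number depend on the level used? The saddle point and the minima on both sides were optimised at B3LYP-D3(BJ)/def2-SVP in the gas phase, and every other level here is a single point on those structures. Unless something else is named, an energy here is an electronic energy at B3LYP-D3(BJ)/def2-SVP in the gas phase and a barrier is counted from the separated molecules. For this pair, the calculation gives a barrier of 13.1 kcal/mol at B3LYP-D3(BJ)/def2-SVP in the gas phase, in electronic energy, above the separated molecules. The step as a whole comes to a -66.9 kcal/mol reaction energy at B3LYP-D3(BJ)/def2-SVP in the gas phase, in electronic energy, between the separate, relaxed molecules of the two sides.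

What becomes of these numbers when only the basis set is swapped? One such single point yields a barrier of 12.9 kcal/mol at B3LYP-D3(BJ)/6-31G(d)//B3LYP-D3(BJ)/def2-SVP in the gas phase, in electronic energy, above the separated molecules. For the whole step, it yields a -65.1 kcal/mol reaction energy at B3LYP-D3(BJ)/6-31G(d)//B3LYP-D3(BJ)/def2-SVP in the gas phase, in electronic energy, between the separate, relaxed molecules of the two sides. From B3LYP-D3(BJ)/def2-SVP to B3LYP-D3(BJ)/6-31G(d)//B3LYP-D3(BJ)/def2-SVP the barrier, counted from the separated molecules, moves by 0.2 kcal/mol: the two values count as about the same; both barriers are in electronic energy in the gas phase. A second basis set under the same functional brings a barrier of 22.1 kcal/mol at B3LYP-D3(BJ)/def2-TZVP//B3LYP-D3(BJ)/def2-SVP in the gas phase, in electronic energy, above the separated molecules. Beside it stands a -47.0 kcal/mol reaction energy at B3LYP-D3(BJ)/def2-TZVP//B3LYP-D3(BJ)/def2-SVP in the gas phase, in electronic energy, between the separate, relaxed molecules of the two sides. From B3LYP-D3(BJ)/def2-SVP to B3LYP-D3(BJ)/def2-TZVP//B3LYP-D3(BJ)/def2-SVP the barrier, counted from the separated molecules, rises by 9.0 kcal/mol; both barriers are in electronic energy in the gas phase.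

Now the functional changes. With the basis set of the optimisation kept, the calculation arrives at a barrier of 13.0 kcal/mol at PBE0-D3(BJ)/def2-SVP//B3LYP-D3(BJ)/def2-SVP in the gas phase, in electronic energy, above the separated molecules. The whole step there is a -73.6 kcal/mol reaction energy at PBE0-D3(BJ)/def2-SVP//B3LYP-D3(BJ)/def2-SVP in the gas phase, in electronic energy, between the separate, relaxed molecules of the two sides. From B3LYP-D3(BJ)/def2-SVP to PBE0-D3(BJ)/def2-SVP//B3LYP-D3(BJ)/def2-SVP the barrier, counted from the separated molecules, moves by 0.1 kcal/mol: the two values count as about the same; both barriers are in electronic energy in the gas phase. Next comes another functional, on the basis set of the second single point, with a barrier of 25.0 kcal/mol at M06-2X/def2-TZVP//B3LYP-D3(BJ)/def2-SVP in the gas phase, in electronic energy, above the separated molecules. Its figure for the whole step is a -54.0 kcal/mol reaction energy at M06-2X/def2-TZVP//B3LYP-D3(BJ)/def2-SVP in the gas phase, in electronic energy, between the separate, relaxed molecules of the two sides. From B3LYP-D3(BJ)/def2-SVP to M06-2X/def2-TZVP//B3LYP-D3(BJ)/def2-SVP the barrier, counted from the separated molecules, rises by 11.9 kcal/mol; both barriers are in electronic energy in the gas phase. The final level brings its own functional and its own basis set, and it yields a barrier of 21.6 kcal/mol at ωB97X-D/6-311+G(d,p)//B3LYP-D3(BJ)/def2-SVP in the gas phase, in electronic energy, above the separated molecules. For the whole step, the calculation has a -61.8 kcal/mol reaction energy at ωB97X-D/6-311+G(d,p)//B3LYP-D3(BJ)/def2-SVP in the gas phase, in electronic energy, between the separate, relaxed molecules of the two sides. From B3LYP-D3(BJ)/def2-SVP to ωB97X-D/6-311+G(d,p)//B3LYP-D3(BJ)/def2-SVP the barrier, counted from the separated molecules, rises by 8.5 kcal/mol; both barriers are in electronic energy in the gas phase.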